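Start with what is attached where in the reactant, `c1ccc([C@@H:4]([CH:8]=[CH2:6])[O:3][C:9]#[N:7])nc1`. C4 carries one hydrogen, a pyridine ring, a vinyl group and the oxygen O3, and as drawn it is a stereocentre. The pyridine ring has six atoms, one of them nitrogen, and it is joined to C4 through the carbon next to that nitrogen. The vinyl group is made of C8 and C6: C8 bears one hydrogen and is bonded to C4, and C6 is the methylene end, with two hydrogens and a double bond to C8. O3 links C4 to C9, and C9 is the carbon of a cyano group whose nitrogen is N7.

Now the reaction. The nitrogen N7 reaches the methylene end of the vinyl group, so N7-C6 forms, and in the same step O3-C4 breaks. C4-C8 rises to a double bond and C8-C6 drops to a single bond. C9-O3 rises to a double bond and N7-C9 drops to a double bond. At the transition state the reacting atoms C4, C8, C6, N7, C9 and O3 form a ring of six atoms.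

The product is `c1ccc(/[CH:4]=[CH:8]\[CH2:6][N:7]=[C:9]=[O:3])nc1`, an isomer of the reactant. The pyridine ring stays on C4, which keeps its hydrogen and now sits in a double bond to C8, drawn with the ring and C6 on the same side. C6 is a methylene group between C8 and N7. N7, C9 and O3 make up an isocyanate group at the end of the chain, with C9 doubly bonded to both its neighbours.

As drawn, this reaction is a [3,3]-sigmatropic rearrangement of an allylic cyanate or thiocyanate to an isocyanate or isothiocyanate; a card of that class is counted over 48 such reactions that we have computed ourselves, each with a path that joins its two ends; all of them are computed here along the path that forms the new stereogenic double bond in the (Z) form, and start from an allyl cyanate or allyl thiocyanate. The level is ωB97M-V/def2-TZVP//B3LYP-D3(BJ)/def2-SVP in the gas phase, the energies are electronic, and a barrier counts from the minimum at the reactant end of the path. On the card the middle eight tenths of the barriers run from 14.2 kcal/mol to 19.8 kcal/mol, around a median of 17.6 kcal/mol. With each member left out in turn, the median of the others misses its barrier by 2.0 kcal/mol on the mean and comes within two kcal/mol for 67% of them. For this reaction the estimate, the median of the other members, is 17.6 kcal/mol. Its calculated barrier is 16.1 kcal/mol. That lies inside the span of the card's middle eight tenths. The estimate is 1.5 kcal/mol too high; this miss is about as large as the card's mean error, 2.0 kcal/mol. At the saddle point, for N7-C6 eight of ten of the card's reactions have 2.40 Å to 2.65 Å, the card estimates 2.56 Å, and the calculation gives 2.63 Å; for O3-C4 eight of ten of the card's reactions have 1.97 Å to 2.13 Å, the card estimates 2.05 Å, and the calculation gives 2.00 Å. The saddle point is early, judged by how far the bond changes have come.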